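Notes to self on the aziridine hydrogen shift, `C[C@]1(C#N)[NH:6][C@@H:4]1C>>C[C@]1(C#N)[NH2+:6][C-:4]1C`.

On seeing the structures, the forecaster thought of a hydrogen hopping between two atoms that are already bonded to each other. That much can be read off the drawing. H4 starts on the ring carbon C4, and C4 is joined directly to the ring nitrogen N6. C4-H4 breaks and N6-H4 forms, so the reacting atoms H4, C4 and N6 make a ring of three atoms at the transition state. The reactant `C[C@H:4]1[NH:6][C@]1(C)C#N` is neutral. The product `C[C-:4]1[NH2+:6][C@]1(C)C#N` is drawn with a formal positive charge on N6 and a formal negative charge on C4. C4 carries a methyl group, and the cyano group sits on the other ring carbon.

Now the reasoning toward the guesses. The forecaster pictured H4 as a tight bridge over the bond between C4 and N6. It reasoned that the angle at the migrating hydrogen would be very acute and that the overlap would be poor, so a costly crossing was expected. The forecaster argued that the substituents would give the new negative charge on C4 no support. In the forecaster's view the methyl group would work against that charge, and the cyano group was thought to stand too remote to take any of it up. The forecaster held that the neighbouring positive nitrogen could hold the charge electrostatically but could spread it nowhere. With no surroundings to support separated charges, the product was expected to lie high above the reactant, and the barrier was expected to exceed that gap. From there the forecaster inferred a late transition state. H4 should by then be largely off carbon, with the carbon-hydrogen distance stretched past a normal bond. The nitrogen-hydrogen distance should by then stand close to its finished value.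

Geometry is the place to start with the calculation. It gives C4-H4 at 1.10 Å at the reactant end of the path, and for the other bond N6-H4 at 1.03 Å at the product end of the path. Those are the two reference values for the bridge. At the saddle point the calculation finds lengths of 1.20 Å for N6-H4 and 1.39 Å for C4-H4 at the transition state.

How far along are the two bonds there? A convention is needed here: bond orders are Wiberg bond orders in the IAO basis and charges are IAO charges, at B3LYP-D3(BJ)/def2-SVP. The calculation gives a bond order of 0.52 for N6-H4 at the transition state and a bond order of 0.40 for C4-H4. As a single figure for the pair, on average the two forming and breaking bonds stand at 60% of their change in bond order. On the course of the change, along the path the bonds change in one stage.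

The charges tell where the electrons sit while H4 is in transit. For the carbon the calculation gives 0.00 e on C4 at the reactant end of the path, then -0.14 e on C4 at the transition state. For the hydrogen at that same point it gives 0.23 e on H4, and for the nitrogen -0.44 e on N6.

Then the energies, with the convention stated once: what follows is electronic energy at ωB97M-V/def2-TZVP on geometries from B3LYP-D3(BJ)/def2-SVP in the gas phase wherever nothing else is named, with each barrier counted from the minimum at the reactant end of the path. For the cost of reaching the charge-separated product the calculation gives a reaction energy of 56.1 kcal/mol in electronic energy between the minima at the two ends of the path at ωB97M-V/def2-TZVP//B3LYP-D3(BJ)/def2-SVP in the gas phase. For the climb to the bridge it gives a barrier of 78.6 kcal/mol in electronic energy above the minimum at the reactant end of the path at ωB97M-V/def2-TZVP//B3LYP-D3(BJ)/def2-SVP in the gas phase. As a check across functionals, on this one geometry the barrier in electronic energy above the minimum at the reactant end of the path in the gas phase comes to 80.1 kcal/mol at B3LYP-D3(BJ)/def2-SVP, 81.9 kcal/mol at M06-2X/def2-TZVP and 78.6 kcal/mol at ωB97M-V/def2-TZVP.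

Now the guesses, item by item. On the bond to nitrogen: the blind forecast of 1.25 Å for N6-H4 at the transition state came out 0.05 Å too long, which counts as a hit. On the bond to carbon: the forecast of 1.40 Å for C4-H4 came out 0.01 Å too long, which counts as a hit. On where the saddle point lies along the path: the blind forecast that the transition state would be late does not hold: the transition state is central. On the height: the blind forecast of 65.0 kcal/mol for the barrier in electronic energy above the minimum at the reactant end of the path at ωB97M-V/def2-TZVP//B3LYP-D3(BJ)/def2-SVP in the gas phase came out 13.6 kcal/mol too low.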